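`[C-:2]#[O+:7].CN[C:6](=O)[N:4](C)C`

Note to self: start at the urea carbon, since that is where the groups are. C6 carries a carbonyl oxygen, a methylamino group and N4, and N4 carries two methyl groups, which makes this molecule trimethylurea. Its partner is carbon monoxide, with C2 and O7 joined by a triple bond, a formal negative charge on C2 and a formal positive charge on O7. As drawn: `[C-:2]#[O+:7].CN[C:6](=O)[N:4](C)C>>CN[C:6](=O)[C:2](=[O:7])[N:4](C)C`. The bonds that change in this step: a carbon-carbon bond forms, a carbon-nitrogen bond forms, a carbon-nitrogen bond breaks and a carbon-oxygen triple bond becomes a double bond; the members of its class, steps that start from two molecules, drawn from a public data set and recomputed here, share this pattern. The sorting looks at the changing bonds and at which of them share an atom, at nothing beyond in the molecules; the members hold up to 10 non-hydrogen atoms.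

Now the same changes with labels. C6-C2 forms, joining the carbon of carbon monoxide to the urea carbon. N4-C2 forms too, and N4-C6 breaks, which takes the dimethylamino nitrogen off C6 and puts it on C2. C2-O7 drops to a double bond. Three of these four changes sit at C2, and C6 and N4 each take part in two of them. At the saddle point C2, C6 and N4 form a three-membered ring of reacting atoms, and O7 lies outside it. Neither reacting carbon carries a hydrogen, and neither does N4; the one hydrogen on nitrogen belongs to the methylamino group next to C6. New in the product: two carbonyl carbons bonded to each other, C6 bearing C2 where it bore N4, and C2 bearing O7, C6 and N4 as a dimethylamide group. The formal charges on C2 and O7 are gone.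

In this class two molecules meet at the saddle point; level, geometries and harmonic frequencies: B3LYP-D3(BJ)/def2-SVP; ideal gases, 298.15 K, 1 atm each; barriers count from the separated molecules. A Gibbs free energy of activation adds to the electronic barrier the changes in zero-point energy, thermal enthalpy and, times minus the temperature, entropy. For this step the calculation gives 57.8 kcal/mol in electronic energy and 69.2 kcal/mol in free energy: its correction is +11.4 kcal/mol. The entropy term alone comes to +11.9 kcal/mol: at the saddle point two molecules move as one unit, and free motion has turned into vibration. In the 66 steps counted for this class the median correction is +10.5 kcal/mol, four in five from +9.5 kcal/mol to +11.4 kcal/mol; this step's correction lies at the upper end of that range. An estimate for a further step of the class: its electronic barrier and 10.5 kcal/mol on top, give or take 1.0 kcal/mol; at least four counted steps in five bear that out. Checked on this step itself: 68.3 kcal/mol from the rule, 69.2 kcal/mol from the calculation, a distance of 0.9 kcal/mol, inside the margin. On the same geometries the more reliable ωB97M-V/def2-TZVP gives this step an electronic barrier of 65.7 kcal/mol.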